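What does it take to carry one hydrogen from oxygen to the end of an alkyne while sulfur joins the neighbouring carbon? The step as drawn is `CC(=O)OCC(C)(C)[C:4]#[CH:9].C[S:6][OH:2]>>CC(=O)OCC(C)(C)[C:4](=[CH2:9])[S@@:6](C)=[O:2]`. As drawn, from left to right, this step is a syn addition of a sulfenic acid to an alkyne over five centres, giving the vinyl sulfoxide. Partner A is `[CH:9]#[C:4]C(C)(C)COC(C)=O`, which bears C4 and C9, and partner B is `C[S:6][OH:2]`, which bears O2, S6 and H2.

In partner A, C9 is the terminal alkyne carbon and carries a hydrogen, while C4 is bonded to a carbon with two methyl groups and a methylene that leads to the ester group. In partner B, S6 bears a methyl group and O2, and O2 bears H2. Two bonds must form, C9-H2 and C4-S6, and O2-H2 must break. Does the path pass through an intermediate on the way? The path has a single stage.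

What does the saddle point look like? The optimised structure has 1.47 Å for C9-H2 and 2.41 Å for C4-S6 and 1.14 Å for O2-H2 at the transition state. At the ends of the path, the calculation has O2-H2 measuring 0.98 Å at the reactant end of the path, C9-H2 measuring 1.10 Å at the product end of the path and C4-S6 measuring 1.85 Å.

How far has each bond come, and where between reactant and product does this structure lie? Charges are IAO charges and bond orders are Wiberg bond orders in the IAO basis, at B3LYP-D3(BJ)/def2-SVP. The three forming and breaking bonds have made 38% of their change in bond order on average at the transition state, and the saddle point is early. Do the two bonds to H2 keep pace? At the transition state, C9-H2 and O2-H2 are about equally far along. And the two new bonds? The bond order of C9-H2 at the transition state, 0.34, and that of C4-S6, 0.37, are about the same.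

Which partner supplies electrons? In the calculation, partner B has given up 0.16 e of charge at the transition state, and partner A has taken up 0.16 e of charge at the transition state. On partner B, the sulfur shows S6 with a charge of 0.33 e at the reactant end of the path and S6 with a charge of 0.60 e at the transition state.

Now the energies. Energies are given in electronic energy at ωB97M-V/def2-TZVP//B3LYP-D3(BJ)/def2-SVP in the gas phase and a barrier is counted from the complex of the two partners, unless something else is named. How high is the climb? The calculation gives a barrier that comes to 22.3 kcal/mol above the complex of the two partners, in electronic energy at ωB97M-V/def2-TZVP//B3LYP-D3(BJ)/def2-SVP in the gas phase.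

What does bending each partner into shape cost? The electronic distortion energy of partner B at B3LYP-D3(BJ)/def2-SVP in the gas phase, 16.0 kcal/mol, is smaller than that of partner A, 22.1 kcal/mol. Against those costs stands the attraction between the partners: the 22.1 kcal/mol of electronic energy to distort partner A, the 16.0 kcal/mol of electronic energy to distort partner B and the electronic interaction energy of -33.0 kcal/mol between them add up to the barrier of 5.1 kcal/mol in electronic energy above the separated molecules at B3LYP-D3(BJ)/def2-SVP in the gas phase.

Where does the step end? The path arrives at a reaction energy that comes to -19.7 kcal/mol between the minima at the two ends of the path, in electronic energy at ωB97M-V/def2-TZVP//B3LYP-D3(BJ)/def2-SVP in the gas phase.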